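`NC(=O)[c:6]1ccs[c:4]1[NH:7][C:5](=[O:2])[CH2:3]n1nc(C(F)(F)F)c2c1CCCC2`

On one end of the moving part we have the oxygen O2 and the methylene C3, which leads to a pyrazole nitrogen. On the other end we have H7 and the thiophene carbon C4, whose ring neighbour C6 carries a primary carboxamide. Here is the whole molecule: `NC(=O)[c:6]1ccs[c:4]1[NH:7][C:5](=[O:2])[CH2:3]n1nc(C(F)(F)F)c2c1CCCC2`. We read the moving part as C5-N7, the bond joining the carbonyl carbon to the nitrogen. The step is a rotation around the bond from carbon to nitrogen of an N-aryl amide. The ring sulfur sits on the far side of C4 from C6, and we keep both neighbours in view as we go. The neural network potential OrbMol v2 provided both geometries and energies.

The forecaster worked from a note on the starting form, the drawing and the kind of step, with no number in view. It took the start as the usual arrangement, with C4 on the oxygen side and H7 pointing away from O2, and judged that form especially comfortable, as H7 could bond to the oxygen of the carboxamide on C6 and O2 sat by the ring sulfur in an attractive contact. It reasoned that turning the axis would break the conjugation between the nitrogen and the carbonyl, the main cost, and that this cost was already reduced, as the nitrogen lone pair was shared with a thiophene made electron-poor by the carboxamide. At the saddle point, it thought, the lone pair could also turn toward the ring and lower the barrier further, while the electron-withdrawing pyrazolylmethyl group pulled slightly the other way by making the carbonyl hungrier for that lone pair. It judged that the hydrogen-bonded ring would survive the twist, but that losing the sulfur-oxygen contact would add to the bill. For the geometry it pictured N7 pyramidalizing and the axis losing its partial double bond character, stretching toward a single bond.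

OrbMol v2 was built to copy ωB97M-V with def2-TZVPD. We turn first to the axis on the board. C5-N7 runs from 1.38 Å at the outset to 1.46 Å at the top and to 1.38 Å at the finish. The guess of 1.44 Å for the axis at the transition state came out 0.02 Å too short. At the top the angle sum at N7 comes to about 345°; it is 352° at the outset and 359° at the finish. C5-O2 passes from 1.21 Å through 1.19 Å at the top to 1.21 Å, and C5-C3 is 1.52 Å at all three points. The side of O2 is held by C4 at the outset and by H7 at the finish. The torsion O2-C5-N7-H7 moves from about -170° through 52° at the top to about -5°. The dihedral angle O2-C5-N7-C4 reads -85° at the top, against about -20° at the outset and about -170° at the finish. At the top both groups on N7 lean toward O2, one on each face of the carbonyl plane. C4-N7 turns as well on the way: the tilt about C4-N7, counted from flat, moves from about 50° through about 10° at the top to about 75°. Counting starts at the first minimum, in gas-phase electronic energy. We write down a barrier of 14.2 kcal/mol for the climb from the outset to the top. A single initial conformer underlies the barrier. On the barrier the forecaster offered 18.0 kcal/mol, which is 3.8 kcal/mol too high. The end minus the start comes to 0.4 kcal/mol, and the two count as level. Only one of the two ways over the top was followed.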